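What could the forecaster see? It saw the structures, the bonds that change, the level of theory and the medium. It saw no energy, no length and no bond order from the calculation.

The reaction as drawn is `C[C:7]([O:5][CH2:6][C:8](C1CCCC1)=[CH2:3])=[S:1]>>C[C:7](=[O:5])[S:1][CH2:3][C:8](C1CCCC1)=[CH2:6]`. C7 bears a methyl group, the thiocarbonyl sulfur S1 and O5. From O5 the chain runs to the methylene C6 and on to C8, which bears a cyclopentyl ring and a double bond to the terminal methylene C3. Read across the arrow, S1-C3 forms and O5-C6 breaks. C7-O5 rises to a double bond and S1-C7 drops to a single bond. C6-C8 rises to a double bond and C8-C3 drops to a single bond. The step drawn here, read from left to right, is a concerted [3,3] rearrangement of an O-allylic thiono compound to the S-allylic thiolo compound.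

What would the structures alone lead one to expect? The forecaster reasoned that a strong carbon-oxygen double bond would replace a weak carbon-sulfur double bond. It reasoned that a carbon-sulfur single bond would replace a carbon-oxygen single bond, and that the step would be clearly exothermic. The forecaster concluded that so large a driving force would make the transition state early. The forecaster reasoned that soft, polarizable sulfur would begin bonding to C3 at long range, so the S1-C3 distance should stay long. O5-C6 should be stretched only moderately at the saddle point. The forecaster expected the barrier of a concerted shift with a thiocarbonyl sulfur as the nucleophilic end. It thought the cyclopentyl group on C8 would lower that barrier slightly as a weak electron donor.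

What does the saddle point look like? The calculation locates it with a single imaginary frequency of 401i cm-1. The path runs in one stage. At the transition state the reacting atoms form a ring of six atoms, in the chair shape.

How far apart are S1 and C3 there? The optimised structure has S1-C3 at 2.63 Å at the transition state, against S1-C3 at 1.84 Å at the product end of the path. The blind forecast of 2.60 Å for S1-C3 at the transition state came out 0.03 Å too short, which counts as a hit.

And the breaking bond? The path shows O5-C6 at 1.44 Å at the reactant end of the path and O5-C6 at 1.91 Å at the transition state. The forecast of 2.00 Å for O5-C6 came out 0.09 Å too long, which counts as a hit.

The next question needs a convention: charges are IAO charges and bond orders are Wiberg bond orders in the IAO basis, at B3LYP-D3(BJ)/def2-SVP. How far has each bond travelled at the saddle point? The two bonds in question stand at an S1-C3 bond order of 0.27 at the transition state and an O5-C6 bond order of 0.42. Around the ring come a C7-O5 bond order of 1.42 and a C6-C8 bond order of 1.32. Next to them stand an S1-C7 bond order of 1.44 and a C8-C3 bond order of 1.56. S1-C3 has covered 27% of the way to its product bond order. O5-C6 has covered 53% of the way to its product bond order. On average the two forming and breaking bonds stand at 40% of their change in bond order. The step carries a synchronicity of 0.69 at the transition state. At the transition state, S1-C3 is less advanced than O5-C6. The blind forecast that the transition state would be early does not hold: the saddle point is central.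

How high is the climb? Unless something else is named, an energy here is an electronic energy at ωB97M-V/def2-TZVP on geometries from B3LYP-D3(BJ)/def2-SVP in the gas phase, and a barrier is counted from the minimum at the reactant end of the path. The step as a whole comes with a reaction energy of -12.8 kcal/mol in electronic energy between the minima at the two ends of the path at ωB97M-V/def2-TZVP//B3LYP-D3(BJ)/def2-SVP in the gas phase. The climb itself comes out as a 33.2 kcal/mol barrier in electronic energy above the minimum at the reactant end of the path at ωB97M-V/def2-TZVP//B3LYP-D3(BJ)/def2-SVP in the gas phase. The blind forecast of 26.0 kcal/mol for the barrier in electronic energy above the minimum at the reactant end of the path at ωB97M-V/def2-TZVP//B3LYP-D3(BJ)/def2-SVP in the gas phase came out 7.2 kcal/mol too low.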